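`CCC(=O)c1ccccc1-[c:6]1[n:8][n:4][n:3](C)[n:2]1`

Notes on the tetrazole step. The ring carbon C6 carries the aryl group, and that aryl ring has a propanoyl group at the ortho position. N3 carries the methyl group. N2 sits between C6 and N3, while N4 and N8 are bare ring nitrogens bonded to each other. The step as drawn is `CCC(=O)c1ccccc1-[c:6]1[n:8][n:4][n:3](C)[n:2]1>>CCC(=O)c1ccccc1[C:6]#[N+:2][N-:3]C.[N:8]#[N:4]`.

As drawn, from left to right, this step is a loss of dinitrogen from a 2,5-disubstituted tetrazole to a nitrile imine.

Reading the two sides, C6-N8 and N3-N4 break, and N4 and N8 leave as dinitrogen. On the right, N4-N8 and C6-N2 are both drawn as triple bonds.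

The forecaster reasoned that the barrier would come from losing the aromatic ring and stretching two strong bonds at once. It thought that the growing dinitrogen triple bond would pay back part of that cost. The aryl group should help a little, but the forecaster thought the ortho propanoyl group would twist it and limit that help. The forecaster judged that the ketone and the methyl group would hardly move the barrier. For the overall energy, the forecaster argued that the stable dinitrogen would be set against the lost ring and a high-energy dipole. It concluded that the step would end uphill.

Now the numbers: energies are given in electronic energy at ωB97M-V/def2-TZVP//B3LYP-D3(BJ)/def2-SVP in the gas phase, unless something else is named, and a barrier is counted from the reactant at its lowest located minimum. The calculation arrives at a barrier of 53.5 kcal/mol in electronic energy above the reactant at its lowest located minimum at ωB97M-V/def2-TZVP//B3LYP-D3(BJ)/def2-SVP in the gas phase. On the height of the climb, the blind forecast of 41.0 kcal/mol for the barrier in electronic energy above the reactant at its lowest located minimum at ωB97M-V/def2-TZVP//B3LYP-D3(BJ)/def2-SVP in the gas phase was 12.5 kcal/mol too low.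

Next, the same saddle point at other levels: with the saddle point and the minima on both sides kept as optimised at B3LYP-D3(BJ)/def2-SVP, the barrier in electronic energy above the reactant at its lowest located minimum in the gas phase comes to 45.4 kcal/mol at B3LYP-D3(BJ)/def2-SVP, 43.9 kcal/mol at B3LYP-D3(BJ)/6-31G(d), 41.5 kcal/mol at B3LYP-D3(BJ)/def2-TZVP, 53.2 kcal/mol at ωB97X-D/6-311+G(d,p) and 53.5 kcal/mol at ωB97M-V/def2-TZVP. Each of these can also be read as a shift from the geometry's own level. Set against B3LYP-D3(BJ)/def2-SVP, B3LYP-D3(BJ)/6-31G(d)//B3LYP-D3(BJ)/def2-SVP lowers the barrier, counted from the reactant at its lowest located minimum, by 1.5 kcal/mol, both in electronic energy in the gas phase. Next, set against B3LYP-D3(BJ)/def2-SVP, B3LYP-D3(BJ)/def2-TZVP//B3LYP-D3(BJ)/def2-SVP lowers the barrier, counted from the reactant at its lowest located minimum, by 3.9 kcal/mol, both in electronic energy in the gas phase. The third shift has the opposite sign: set against B3LYP-D3(BJ)/def2-SVP, ωB97X-D/6-311+G(d,p)//B3LYP-D3(BJ)/def2-SVP raises the barrier, counted from the reactant at its lowest located minimum, by 7.8 kcal/mol, both in electronic energy in the gas phase.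

That leaves where the step leads. The path closes with a reaction energy of 17.6 kcal/mol in electronic energy between the minima at the two ends of the path at B3LYP-D3(BJ)/def2-SVP in the gas phase. Next comes a reaction energy of 22.9 kcal/mol in electronic energy between the minima at the two ends of the path at ωB97M-V/def2-TZVP//B3LYP-D3(BJ)/def2-SVP in the gas phase. The step also has a reaction energy of 26.4 kcal/mol in electronic energy between the separate, relaxed molecules of the two sides at ωB97M-V/def2-TZVP//B3LYP-D3(BJ)/def2-SVP in the gas phase. The blind forecast of 17.0 kcal/mol for the reaction energy in electronic energy between the separate, relaxed molecules of the two sides at ωB97M-V/def2-TZVP//B3LYP-D3(BJ)/def2-SVP in the gas phase was 9.4 kcal/mol too low.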